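What could the forecaster see, and what was hidden from it? It saw the drawn structures, the list of bonds that change, and the method to be used. It saw no energy, no distance and no bond order. The starting molecule is `C[O:7][N+:4]([O-:1])([OH:2])[CH:5](C)C`. Its nitrogen N4 carries four groups: the methoxy oxygen O7, the oxide oxygen O1, the hydroxyl oxygen O2 and the isopropyl carbon C5. The products are `C[O:7][N:4]=[O:1]` and `C[CH:5](C)[OH:2]`. Reading one side against the other, C5-O2 forms, C5-N4 breaks and O2-N4 breaks. The three atoms C5, N4 and O2 make up a ring of three at the transition state.

From these drawings the forecaster reasoned that the hydroxyl group would slide across from nitrogen to carbon through a triangle of the three atoms. It reasoned that the four-bonded nitrogen should have a strong incentive to unload. The forecaster argued that two strong bonds would replace two weak ones, so the driving force should be large. It thought that the two methyl groups on the migrating carbon would stabilise positive character as the bond to nitrogen lengthened. Because of that stabilisation and the driving force, the forecaster expected a moderate barrier. The bond from oxygen to nitrogen was expected to be stretched but still substantially bonded, and the new bond to carbon was expected to be only partly made. The forecaster judged that the transition state should sit in the middle of the path.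

What has to be known first? The geometry of the triangle. The starting point of the oxygen-nitrogen bond is an O2-N4 distance of 1.48 Å at the reactant end of the path, and beside it stands a C5-N4 distance of 1.53 Å. At the saddle point the optimised structure has an O2-N4 distance of 2.00 Å at the transition state. On this bond, the forecast of 1.70 Å for O2-N4 was 0.30 Å too short. How close has the oxygen come to its new partner? The calculation finds a C5-O2 distance of 2.23 Å, to be set against a C5-O2 distance of 1.43 Å at the product end of the path. The blind forecast of 2.00 Å for C5-O2 at the transition state was 0.23 Å too short. The third side of the triangle is a C5-N4 distance of 2.09 Å.

Distances alone do not say how much bonding remains. A convention is needed here: the charges are IAO charges and the bond orders are of Wiberg's kind, in the IAO basis, at B3LYP-D3(BJ)/def2-SVP. In these terms the saddle point shows a bond order of 0.39 for O2-N4 at the transition state, a bond order of 0.31 for C5-N4 and a bond order of 0.29 for C5-O2. What of the two oxygens outside the triangle? The computed values are a bond order of 1.64 for N4-O1 and a bond order of 0.99 for O7-N4.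

How far has each bond travelled? C5-N4 stands at 64% of its change in bond order, and O2-N4 stands at 53% of its change in bond order. C5-O2 stands at 29% of its change in bond order. On average the three forming and breaking bonds stand at 49% of their change in bond order. As to where the saddle point lies on the path, the blind forecast that the transition state would be central holds: the saddle point is central. On the course of the changes, along the path the bonds change in one stage.

Where does the charge sit? On the migrating oxygen there is -0.49 e on O2 at the reactant end of the path and -0.71 e on O2 at the transition state. The nitrogen has 0.56 e on N4 at the reactant end of the path and 0.32 e on N4 at the transition state.

The remaining question is the height of the climb and what lies beyond it. Energies need a convention as well: barriers are counted from the minimum at the reactant end of the path; unless something else is named they are given in electronic energy, in the gas phase, at ωB97M-V/def2-TZVP//B3LYP-D3(BJ)/def2-SVP. From end to end the computation yields a reaction energy in electronic energy between the minima at the two ends of the path at ωB97M-V/def2-TZVP//B3LYP-D3(BJ)/def2-SVP in the gas phase that comes to -32.2 kcal/mol. The climb itself comes out as a 58.8 kcal/mol barrier in electronic energy above the minimum at the reactant end of the path at ωB97M-V/def2-TZVP//B3LYP-D3(BJ)/def2-SVP in the gas phase. The blind forecast of 24.0 kcal/mol for the barrier in electronic energy above the minimum at the reactant end of the path at ωB97M-V/def2-TZVP//B3LYP-D3(BJ)/def2-SVP in the gas phase was 34.8 kcal/mol too low.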